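Before any calculation, a forecaster working on this case had the structures, the bonds that change, the level of theory, the medium and the question put to it; it saw no number of the calculation, neither an energy nor a distance. The step as drawn is `c1ccc([C:3]([C:5]2=[C:2]([CH3:1])CCC2)=[O:7])cc1>>c1ccc(/[C:3](=[C:5]2\CCC[C:2]2=[CH2:1])[OH:7])cc1`. The step drawn here, read from left to right, is a [1,5] sigmatropic shift of hydrogen from a methyl group, cis to the carbonyl group, to the oxygen of an enone or enal, giving a dienol.

The drawing can be read directly. The reactant holds a five-membered carbon ring with one double bond in it. That double bond is C2-C5. C2 carries the methyl carbon C1, and C5 carries the carbonyl carbon C3, which bears the phenyl group and O7. In the product the former H1 stands on O7, so the new H1-O7 bond forms and H1-C1 breaks. C1-C2 and C5-C3 each rise to a double bond, and C2-C5 and C3-O7 each drop to a single bond. C1 ends as an exocyclic methylene carbon and C3 as an enol carbon.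

From these structures the forecaster reasoned that H1 would pass between C1 and O7 in a cyclic transition state, with both bonds partly made. The forecaster thought that oxygen would take up the hydrogen readily and that its lone pair would be well aligned. The forecaster argued that the step should still cost energy, since a carbonyl conjugated with the phenyl ring would be traded for a dienol. It judged that a methyl group would be a poor hydrogen donor, and it expected that to weigh on the barrier. It reasoned that a hydrogen transfer of this kind should look nearly symmetric in geometry. The forecaster concluded with one value for the barrier and one distance each for H1-C1 and H1-O7, and it pictured a central transition state.

The calculation locates a saddle point with a single imaginary frequency of 1785i cm-1. Take the bond that breaks: the optimised reactant has H1-C1 at 1.11 Å at the reactant end of the path. The saddle-point geometry has H1-C1 at 1.39 Å at the transition state. The forecast of 1.38 Å for H1-C1 came out 0.01 Å too short, which counts as a hit. On the oxygen side the same geometry has H1-O7 at 1.25 Å. The forecast of 1.25 Å for H1-O7 came out exactly right, which counts as a hit. The finished dienol has H1-O7 at 0.97 Å at the product end of the path.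

As for how the bonding shifts, the bond orders are of Wiberg's kind, in the IAO basis and the charges are IAO charges. Across the moving hydrogen the saddle point carries H1-O7 with a bond order of 0.42 at the transition state and H1-C1 with a bond order of 0.43. In the carbon frame the same structure has C1-C2 with a bond order of 1.36 and C5-C3 with a bond order of 1.33. The two bonds drawn double in the reactant appear as C2-C5 with a bond order of 1.36 and C3-O7 with a bond order of 1.38. The moving hydrogen goes from a charge of 0.15 e on H1 at the reactant end of the path to a charge of 0.27 e on H1 at the transition state. C1 goes from a charge of -0.40 e on C1 at the reactant end of the path to a charge of -0.47 e on C1 at the transition state. For O7 the pair is a charge of -0.43 e on O7 at the reactant end of the path and a charge of -0.44 e on O7 at the transition state.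

How far has each of the two bonds come? H1-O7 has made 51% of its change in bond order, and H1-C1 has made 56% of its change in bond order. On average the two forming and breaking bonds stand at 54% of their change in bond order. At the transition state, H1-C1 and H1-O7 are about equally far along. Along the path the bonds change in one stage. The blind forecast that the transition state would be central holds: the saddle point is central.

The cost of the step remains. Unless something else is named, an energy here is an enthalpy at B3LYP-D3(BJ)/def2-SVP in the gas phase and a barrier is counted from the minimum at the reactant end of the path. The overall change comes out as a reaction energy of 11.8 kcal/mol between the minima at the two ends of the path, in enthalpy at B3LYP-D3(BJ)/def2-SVP in the gas phase. Surroundings enter through continuum models. At B3LYP-D3(BJ)/def2-SVP, in electronic energy, the SMD (solvation model based on density) continuum model of acetonitrile in place of the gas phase raises the barrier, counted from the reactant at its lowest located minimum, by 1.1 kcal/mol. At B3LYP-D3(BJ)/def2-SVP, in electronic energy, the SMD (solvation model based on density) continuum model of toluene in place of the gas phase moves the barrier, counted from the reactant at its lowest located minimum, by 0.7 kcal/mol: the two values count as about the same. Among other treatments of the same structures, the calculation gives a barrier of 28.0 kcal/mol above the minimum at the reactant end of the path, in enthalpy at B3LYP/6-31G(d)//B3LYP-D3(BJ)/def2-SVP in the gas phase. A further treatment has a barrier of 22.1 kcal/mol above the minimum at the reactant end of the path, in enthalpy at PBE0-D3(BJ)/def2-SVP//B3LYP-D3(BJ)/def2-SVP in the gas phase. Another has a barrier of 22.9 kcal/mol above the minimum at the reactant end of the path, in enthalpy at PBE0-D3(BJ)/def2-TZVP//B3LYP-D3(BJ)/def2-SVP in the gas phase. The reference value is a barrier of 23.7 kcal/mol above the minimum at the reactant end of the path, in enthalpy at B3LYP-D3(BJ)/def2-SVP in the gas phase. The blind forecast of 34.0 kcal/mol for the barrier in enthalpy above the minimum at the reactant end of the path at B3LYP-D3(BJ)/def2-SVP in the gas phase came out 10.3 kcal/mol too high.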